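`CC(C)[C:8]1([C:5](C)=O)[CH:3]=[CH:2][CH:1]=[CH:6]1`

A: On the left, C8 carries an isopropyl group and an acetyl group, whose carbonyl carbon is C5, and its ring neighbour C3 carries one hydrogen: `CC(C)[C:8]1([C:5](C)=O)[CH:3]=[CH:2][CH:1]=[CH:6]1>>CC(C)[C:8]1=[CH:6][CH:1]=[CH:2][C@@H:3]1[C:5](C)=O`.

B: And on the right?

A: C8 keeps the isopropyl group, and C3 now carries the acetyl group beside its hydrogen. The carbon ring has five members on both sides.

B: Which bonds change, then?

A: C5-C3 forms and C5-C8 breaks. C8-C6 rises to a double bond and C2-C1 rises to a double bond, while C3-C2 drops to a single bond and C1-C6 drops to a single bond.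

A: The step drawn here, read from left to right, is a [1,5]-sigmatropic shift of an acyl group around a cyclopentadiene ring.

B: How high is the saddle point? It is one structure, but does one figure stand for it, or several? How far does the figure move with the kind of energy, and how far with the level?

A: Here the level is ωB97M-V/def2-TZVP//B3LYP-D3(BJ)/def2-SVP in the gas phase, energies are told in electronic energy and a barrier is measured from the reactant at its lowest located minimum, save where something else is named. On that basis the calculation gives a 28.5 kcal/mol barrier in electronic energy above the reactant at its lowest located minimum at ωB97M-V/def2-TZVP//B3LYP-D3(BJ)/def2-SVP in the gas phase.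

B: What comes with zero-point energy?

A: Next comes a 27.4 kcal/mol barrier in electronic energy with zero-point energy above the reactant at its lowest located minimum at ωB97M-V/def2-TZVP//B3LYP-D3(BJ)/def2-SVP in the gas phase.

B: And enthalpy?

A: The step has a 27.3 kcal/mol barrier in enthalpy above the reactant at its lowest located minimum at ωB97M-V/def2-TZVP//B3LYP-D3(BJ)/def2-SVP in the gas phase.

B: What do you mean by the free energy of activation?

A: The free energy of activation is the free-energy difference between the saddle point and the starting minimum, the quantity on which a rate constant depends. Here the step shows a 27.7 kcal/mol barrier in free energy (harmonic, 1 atm) above the reactant at its lowest located minimum at ωB97M-V/def2-TZVP//B3LYP-D3(BJ)/def2-SVP in the gas phase.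

B: What about the low modes?

A: Their treatment leads to a 27.5 kcal/mol barrier in free energy (low modes after Grimme, 1 atm) above the reactant at its lowest located minimum at ωB97M-V/def2-TZVP//B3LYP-D3(BJ)/def2-SVP in the gas phase.

B: And the standard state?

A: With the other standard state, the step has a 27.7 kcal/mol barrier in free energy (harmonic, 1 M) above the reactant at its lowest located minimum at ωB97M-V/def2-TZVP//B3LYP-D3(BJ)/def2-SVP in the gas phase and a 27.5 kcal/mol barrier in free energy (low modes after Grimme, 1 M) above the reactant at its lowest located minimum at ωB97M-V/def2-TZVP//B3LYP-D3(BJ)/def2-SVP in the gas phase.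

B: Now keep the geometries and change the level. What comes out?

A: The barrier in electronic energy above the reactant at its lowest located minimum in the gas phase, always with the saddle point and the minima on both sides as optimised at B3LYP-D3(BJ)/def2-SVP, comes to 25.8 kcal/mol at B3LYP-D3(BJ)/def2-SVP, 27.0 kcal/mol at M06-2X/def2-TZVP, 25.1 kcal/mol at PBE0-D3(BJ)/def2-SVP and 28.5 kcal/mol at ωB97M-V/def2-TZVP.

B: How does each compare with the level of the geometries themselves?

A: Set against B3LYP-D3(BJ)/def2-SVP, M06-2X/def2-TZVP//B3LYP-D3(BJ)/def2-SVP raises the barrier, counted from the reactant at its lowest located minimum, by 1.2 kcal/mol; both barriers are in electronic energy in the gas phase. Set against B3LYP-D3(BJ)/def2-SVP, PBE0-D3(BJ)/def2-SVP//B3LYP-D3(BJ)/def2-SVP moves the barrier, counted from the reactant at its lowest located minimum, by 0.7 kcal/mol: the two values count as about the same; both barriers are in electronic energy in the gas phase.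

B: Where does the step lead?

A: The step has a -2.2 kcal/mol reaction energy in electronic energy between the minima at the two ends of the path at B3LYP-D3(BJ)/def2-SVP in the gas phase. It ends with a -1.2 kcal/mol reaction energy in electronic energy between the minima at the two ends of the path at ωB97M-V/def2-TZVP//B3LYP-D3(BJ)/def2-SVP in the gas phase.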